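`c1ccc([N+:5](=[CH2:3])[O-:6])cc1.Cl[C:8]#[CH:7]>>Cl[C:8]1=[CH:7][O:6][N:5](c2ccccc2)[CH2:3]1`

`c1ccc([N+:5](=[CH2:3])[O-:6])cc1.OC[C:8]#[CH:7]>>OC[C:8]1=[CH:7][O:6][N:5](c2ccccc2)[CH2:3]1`

One class holds both reactions shown: taken from left to right as drawn, either one is a 1,3-dipolar cycloaddition of a nitrone to an alkyne.

The chloro member and the hydroxymethyl member take the same nitrone on the left-hand side: a methylene carbon, C3, double-bonded to N5, which carries a phenyl group and the oxygen O6, with a formal positive charge on N5 and a formal negative charge on O6. Its partner on that side is a terminal alkyne, with a triple bond between C7 and C8, hydrogen on C7 and the varied group on C8. The right-hand side of each reaction is one molecule, a five-membered ring of C3, N5, O6, C7 and C8. Two bonds stand there that the left-hand side lacks: C3-C8 and O6-C7. C3-N5 drops to a single bond, C8-C7 drops to a double bond, and the formal charges on N5 and O6 are gone. The two members differ in one group. In the chloro member a chlorine atom is bonded to C8; in the hydroxymethyl member a methylene carbon bonded to C8 bears the hydroxyl group. On both sides of either reaction this group stands on C8, an atom whose bonds change.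

One definition serves both members: right-hand side less left-hand side, taken between the separate, relaxed molecules of the two sides; only the level changes; the reaction energies stay electronic and in the gas phase; reaction energies are ranked with their signs, the more negative being the lower, and not ranked at 1.0 kcal/mol or less apart; reactants and products keep the structures optimised at B3LYP-D3(BJ)/def2-SVP, at whichever level their energy is computed. At M06-2X/def2-TZVP the chloro member shows a reaction energy of -55.0 kcal/mol, the hydroxymethyl member one of -52.9 kcal/mol: a difference of 2.1 kcal/mol, and the chloro member lies lower. The chloro member's reaction energy at ωB97M-V/def2-TZVP amounts to -57.2 kcal/mol, the hydroxymethyl member's to -54.5 kcal/mol; the difference comes to 2.7 kcal/mol, and the lower value belongs to the chloro member. The hydroxymethyl member's reaction energy less the chloro member's equals the energy of an exchange on paper, in which the hydroxymethyl member's reaction runs forwards and the chloro member's backwards. From M06-2X/def2-TZVP to ωB97M-V/def2-TZVP, -2.2 kcal/mol is the shift of the chloro member's reaction energy and -1.6 kcal/mol that of the hydroxymethyl member's; the difference between the two changes by 0.6 kcal/mol, from +2.1 kcal/mol to +2.7 kcal/mol. From 451 reactions of this class 474 pairs were formed and counted: the median shift of a reaction energy is 2.8 kcal/mol in size, the median change of a difference 0.3 kcal/mol; eight in ten differences change by 0.6 kcal/mol or less; a lower member can be named at M06-2X/def2-TZVP in 319 pairs: at ωB97M-V/def2-TZVP the same member is lower in 298, the other in none, and the call is too close in 21; the pairs counted for the class include this pair. In the case of one more pair from this class, take the difference as it stands at M06-2X/def2-TZVP and use that value at ωB97M-V/def2-TZVP: eight pairs out of ten stay within 0.6 kcal/mol; in 298 of the 319 ranked pairs the lower member stays the same; a difference changes by 0.3 kcal/mol in the median, a reaction energy on its own shifts by 2.8 kcal/mol: at least twice as much; agreement between the two settings is counted; the accuracy of either level is a separate matter. The rule, applied to this pair, misses by 0.6 kcal/mol, within the 0.6 kcal/mol allowed; at M06-2X/def2-TZVP as at ωB97M-V/def2-TZVP, the lower reaction energy belongs to the chloro member.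

How often such an estimate holds was counted on some computed cases of the class; for further cases it may hold less often.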